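`C[S@:9](=[O:4])[CH2:7][CH2:1]c1cccc(F)c1`

What becomes of the atoms in this step?

Sulfur S9 carries a methyl group and oxygen O4, and its third neighbour is the methylene carbon C7. C7 is joined to C1, a second methylene carbon, and C1 bears a benzene ring with a fluorine meta to it, along with two hydrogens, one of them H1. All of that is the left side of `C[S@:9](=[O:4])[CH2:7][CH2:1]c1cccc(F)c1>>C[S:9][OH:4].Fc1cccc([CH:1]=[CH2:7])c1`.

The step drawn here, read from left to right, is a sulfoxide syn elimination.

Let us read the left side slowly. There is one molecule, `C[S@:9](=[O:4])[CH2:7][CH2:1]c1cccc(F)c1`, with no formal charge drawn on any atom, and its sulfur is drawn as a stereocentre with a defined configuration. Walk along the bonds from the oxygen: O4, S9, C7, C1, H1. That is a chain of five atoms, with oxygen at one end and a hydrogen at the other.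

Now compare the two sides of the drawing. The two bonds that break are H1-C1 and C7-S9, both on this chain. The one bond that forms is H1-O4, and it joins the two ends of the chain. C1-C7, drawn single on the left, rises to a double bond on the right. The sulfur-oxygen bond is drawn double on the left and single on the right. The methyl group, the fluorine, the benzene ring and the remaining hydrogens keep their places.

Two molecules stand on the right. The new feature of methanesulfenic acid, `CSO`, is its hydroxyl group, and its sulfur now bears a methyl group and an oxygen, with no stereocentre drawn. The new feature of meta-fluorostyrene, `C=Cc1cccc(F)c1`, is the vinyl group on its ring.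

Both barriers count from the reactant at its lowest located minimum, at B3LYP-D3(BJ)/def2-SVP, with geometries and harmonic frequencies of that level, as an ideal gas at 298.15 K and 1 atm; in this class one molecule passes through the saddle point. The Gibbs free energy of activation is the electronic barrier plus the changes in zero-point energy and thermal enthalpy, plus the entropy term, which is minus the temperature times the change in entropy. The barrier goes from 23.3 kcal/mol in electronic energy to 18.9 kcal/mol in free energy: by -4.4 kcal/mol. The entropy term alone comes to -0.3 kcal/mol: a single molecule keeps its translation and nearly all its rotation on the way to the saddle point. Over 66 counted reactions of the class: a median of -4.0 kcal/mol, -4.8 kcal/mol to -3.1 kcal/mol for four in five; here it lies inside that range. Among these reactions a correction of -4.0 kcal/mol brought the electronic barrier to the one in free energy, within a margin of 0.9 kcal/mol, in at least four cases in five. 23.3 kcal/mol less 4.0 kcal/mol leaves 19.3 kcal/mol; computed: 18.9 kcal/mol; the gap, 0.4 kcal/mol, lies inside the margin. B3LYP-D3(BJ)/def2-SVP puts this step's electronic barrier too low: on the same geometries ωB97M-V/def2-TZVP gives 34.1 kcal/mol.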